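I look at which groups sit on the reacting atoms in `CO[c:4]1o[cH:2][cH:1][cH:3]1.C1COC([CH:5]=[O:7])O1>>CO[C@:4]12O[C@H:2]([CH:1]=[CH:3]1)[O:7][C@@H:5]2C1OCCO1`. C4 is a ring carbon next to the ring oxygen, and it carries a methoxy group. C2 stands on the other side of that oxygen and carries a hydrogen. C5 is the aldehyde carbon, and it carries a five-membered ring with two oxygens. O7 is its carbonyl oxygen. Two bonds must form: C4-C5 and C2-O7. C5-O7 drops to a single bond. C3-C1 rises to a double bond. The reacting atoms form a ring of six atoms at the transition state, and its shape is endo. As drawn, from left to right, this step is a hetero-Diels-Alder reaction of a diene with a heterodienophile.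

What did the structures promise? The forecaster reasoned that the methoxy group would make the diene a good partner for the carbonyl. It reasoned that the acetal ring would keep that carbonyl electrophilic. The forecaster expected the polar match to lower the barrier against a plain all-carbon case. The forecaster argued that the furan ring would give up some stabilisation. It reasoned that one carbonyl double bond would be traded for two sigma bonds in a bicyclic frame. The forecaster expected a mild release of energy overall.

Now I need an energy. The level is ωB97M-V/def2-TZVP//B3LYP-D3(BJ)/def2-SVP in the gas phase, the energies are given in electronic energy and a barrier is counted from the separated molecules, unless something else is named. The calculation gives a barrier of 19.3 kcal/mol in electronic energy above the separated molecules at ωB97M-V/def2-TZVP//B3LYP-D3(BJ)/def2-SVP in the gas phase. The blind forecast of 21.0 kcal/mol for the barrier in electronic energy above the separated molecules at ωB97M-V/def2-TZVP//B3LYP-D3(BJ)/def2-SVP in the gas phase proved 1.7 kcal/mol too high, which counts as a hit.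

Where do I count from? The two partners also form a complex, and from there I get a barrier of 22.9 kcal/mol in electronic energy above the complex of the two partners at ωB97M-V/def2-TZVP//B3LYP-D3(BJ)/def2-SVP in the gas phase. Counted from the complex of the two partners the barrier in electronic energy at B3LYP-D3(BJ)/def2-SVP in the gas phase is 6.2 kcal/mol higher than counted from the separated molecules. Keep basis-set superposition in mind: with a double-zeta basis, partners that sit close use each other's basis functions, so the complex and the saddle point both come out a few kcal/mol too low relative to the separated molecules.

Next I keep the geometries and change the method. With the saddle point and the minima on both sides kept as optimised at B3LYP-D3(BJ)/def2-SVP, the barrier in electronic energy above the separated molecules in the gas phase comes to 15.7 kcal/mol at B3LYP-D3(BJ)/def2-SVP, 15.9 kcal/mol at M06-2X/6-31G(d), 20.8 kcal/mol at M06-2X/def2-TZVP, 17.9 kcal/mol at ωB97X-D/def2-SVP and 19.3 kcal/mol at ωB97M-V/def2-TZVP. I take the shifts one at a time. From B3LYP-D3(BJ)/def2-SVP to M06-2X/6-31G(d)//B3LYP-D3(BJ)/def2-SVP the barrier, counted from the separated molecules, moves by 0.2 kcal/mol: the two values count as about the same; both barriers are in electronic energy in the gas phase. From B3LYP-D3(BJ)/def2-SVP to ωB97X-D/def2-SVP//B3LYP-D3(BJ)/def2-SVP the barrier, counted from the separated molecules, rises by 2.2 kcal/mol; both barriers are in electronic energy in the gas phase. From B3LYP-D3(BJ)/def2-SVP to M06-2X/def2-TZVP//B3LYP-D3(BJ)/def2-SVP the barrier, counted from the separated molecules, rises by 5.1 kcal/mol; both barriers are in electronic energy in the gas phase.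

Where does the step lead? The two sides show a reaction energy of -5.7 kcal/mol in electronic energy between the separate, relaxed molecules of the two sides at ωB97M-V/def2-TZVP//B3LYP-D3(BJ)/def2-SVP in the gas phase. The blind forecast of -11.0 kcal/mol for the reaction energy in electronic energy between the separate, relaxed molecules of the two sides at ωB97M-V/def2-TZVP//B3LYP-D3(BJ)/def2-SVP in the gas phase proved 5.3 kcal/mol too low. The path shows a reaction energy of -0.4 kcal/mol in electronic energy between the minima at the two ends of the path at ωB97M-V/def2-TZVP//B3LYP-D3(BJ)/def2-SVP in the gas phase. I also note a reaction energy of 5.5 kcal/mol in electronic energy between the minima at the two ends of the path at B3LYP-D3(BJ)/def2-SVP in the gas phase.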